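Start with the groups on the reacting atoms of this step, `C=[C:3]([N:9]=[C:8](O)O)[C:2](C)=O>>C=[C:3]=[N:9][C:8](O)(O)[C:2](C)=O`. By its class are meant the steps of two public data sets, computed anew, that share its pattern of bonds formed, broken and changed in order between the same elements. In the reactant, C3 carries a methylene end through a double bond, and its two other neighbours, N9 and C2, are each joined to it by a single bond. C2 is the carbonyl carbon of an acetyl group, with its methyl group and its carbonyl oxygen. N9 has no hydrogen and is joined to C8 by a double bond. C8 carries two hydroxyl groups and has no carbon neighbour. The reactant is neutral and contains no ring. C3 and C8 are both bonded to N9, so C2 starts out separated from C8 by C3 and N9.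

In this step C2 changes partner. C8-C2 forms and C2-C3 breaks, so the acetyl group passes from C3 to C8 across N9. C3-N9 rises to a double bond and C8-N9 drops to a single bond. At the saddle point the reacting atoms C2, C3, N9 and C8 form a ring of four atoms. The methyl group and the carbonyl oxygen stay on C2, the methylene end stays on C3, and the hydroxyl groups stay on C8 with their hydrogens, so no hydrogen changes place. The product is an isomer of the reactant: C8 now bears two hydroxyl groups, N9 and the acetyl group on four single bonds, and C3 stands between two double bonds, in a row of methylene carbon, C3 and N9.

Barriers from the minimum at the reactant end of the path, in electronic energy, in the gas phase, on geometries optimised at B3LYP-D3(BJ)/def2-SVP. The barrier of this step: 93.8 kcal/mol at M06-2X/def2-TZVP; 95.0 kcal/mol at ωB97M-V/def2-TZVP; the move, +1.2 kcal/mol. Its class, 135 steps computed alike, has a median of +0.7 kcal/mol for that change, with eight of ten from -1.7 kcal/mol to +2.5 kcal/mol: this step lies inside that span. In eight of ten or more of these steps the class's median, added to the barrier at M06-2X/def2-TZVP, gave the barrier at ωB97M-V/def2-TZVP to within 2.4 kcal/mol: on a next step of the class computed alike allow for that much. For this step too the sum came within the allowance: 94.5 kcal/mol, 0.5 kcal/mol from its barrier at ωB97M-V/def2-TZVP; taken as it is, the barrier at M06-2X/def2-TZVP misses that at ωB97M-V/def2-TZVP by 1.2 kcal/mol; this step is itself among the 135 steps counted.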